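What could the forecaster see, and what lay hidden from it? It had the drawn structures and the two bonds that change, and it had no number from any calculation. The reaction as drawn is `Clc1c(OC)cc(cc1)N1CCN(C(Cn2nc(C)[c:1](c2C)[Cl:4])=O)CC1.[n-:9]1cccc1>>c1c(cc(OC)c(c1)Cl)N1CCN(CC1)C(Cn1c([c:1](-[n:9]2cccc2)c(n1)C)C)=O.[Cl-:4]`. The change drawn is an attack of an anionic nucleophile on an aromatic carbon that carries a halogen. C1 belongs to a five-membered ring with two adjacent nitrogens, it carries Cl4, and each of its two ring neighbours bears a methyl group. N9 is the pyrrolide nitrogen with the formal negative charge. C1-N9 forms and C1-Cl4 breaks.

How willing is C1 to accept an attack? The forecaster judged C1 to be the most electron-rich ring carbon and a poor electrophile. It reasoned that no conjugated nitro or carbonyl group could carry the incoming charge. It expected one transition state and no stable intermediate.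

What would that cost in energy? The forecaster reasoned that in the gas phase the anion would enjoy attraction from the polar substrate. It argued that the entropy of bringing two species together would cancel much of this benefit in the free energy. It also judged that pushing charge into the ring would be unfavourable. The forecaster concluded that the barrier would lie above that of an activated arene and that the gas-phase anion would moderate it.

And the two changing bonds? The forecaster reasoned that C1-Cl4 would stretch at the transition state because the ring could not hold the charge unless chloride began to leave. It expected C1-N9 to be partly formed and longer than the final bond.

What can be checked against a calculation? Both energies and geometries come from OrbMol v2, which is a neural network potential. The scale is gas-phase free energy (298 K and 1 atm, low modes treated after Grimme), from the separate molecules.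

What separates the two sides of the equation? The step comes with a reaction energy of -30.6 kcal/mol, between the separated, relaxed molecules of the two sides. How high does the barrier lie? The calculation arrives at a barrier of 25.8 kcal/mol. The blind guess of 31.0 kcal/mol for the barrier lies 5.2 kcal/mol over the calculated value. The path started from one initial conformer.

The geometry needs its own evidence. Bond orders (Wiberg) and charges are from GFN2-xTB. What does the new bond look like at the saddle point? The structure there carries C1-N9 with a bond order of 0.44 at the saddle point. For comparison, the product has C1-N9 of length 1.41 Å at the product end. The saddle point shows C1-N9 of length 1.89 Å in the transition structure. The forecast of 1.80 Å for C1-N9 is 0.09 Å shorter than the calculated value.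

And the bond to chlorine? The same saddle point carries C1-Cl4 with a bond order of 0.76. For comparison, the reactant has C1-Cl4 of length 1.72 Å at the path's reactant end. The saddle point shows a C1-Cl4 distance of 1.89 Å at the transition state. The guess of 2.20 Å for C1-Cl4 is 0.31 Å longer than the calculated value. The potential approximates ωB97M-V in def2-TZVPD. To agree with DFT on steps of this kind, the energy of the saddle point was lowered by three tenths of a kcal/mol.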